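The forecaster reasoned from the drawing `C[N+:6](C)([CH2:8][CH3:3])[CH-:9][c:7]1ccc(C#N)cc1>>[CH2:3]=[CH2:8].C[N:6](C)[CH2:9][c:7]1ccc(C#N)cc1` that the carbanion at C9 would act as the base. As drawn, from left to right, this step is an alpha',beta elimination of a free ammonium ylide over five centres, the ylide carbon taking the beta hydrogen, giving an alkene and a tertiary amine. The forecaster reasoned that C9 would remove H3 from C3 while C8-N6 stretched and broke. It argued that the hydrogen transfer and the cleavage should be coupled through a cyclic arrangement of C9, N6, C8, C3 and H3.

What should set the height of the barrier? The forecaster reasoned that the positive nitrogen would make C8-N6 an excellent leaving bond. It reasoned that the aryl ring and above all the para cyano group would spread the negative charge of C9 and weaken it as a base. It also expected the cyclic geometry to force an awkward angle at the transferring hydrogen. The forecaster judged the barrier by balancing the leaving ability against the damped basicity and that angle.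

And where on the path should the transition state lie? The forecaster reasoned that turning a zwitterion into two neutral molecules should be strongly downhill, and that the transition state should not be late. It argued that the proton transfer would have to be substantially advanced before the carbon-nitrogen bond could let go. The forecaster concluded that the transition state would be central, and it guessed a length for H3-C3 and one for C8-N6 at that point.

What has to be known first? A stretch means nothing until the two breaking bonds have a length to start from. The optimised structure has an H3-C3 distance of 1.10 Å at the reactant end of the path and a C8-N6 distance of 1.54 Å. How far apart have these atoms moved at the top of the path? For the hydrogen in transit, the calculation finds an H3-C3 distance of 1.25 Å at the transition state. The forecast of 1.32 Å for H3-C3 came out 0.07 Å too long, which counts as a hit. Turning to nitrogen, the same structure shows a C8-N6 distance of 2.28 Å. The forecast of 2.00 Å for C8-N6 came out 0.28 Å too short.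

Has the hydrogen reached its new partner? The geometry has an H3-C9 distance of 1.61 Å, to be set against an H3-C9 distance of 1.10 Å at the product end of the path. One geometric question remains: what is the dihedral along the chain of H3, C3, C8 and N6? The optimised saddle point carries an angle H3-C3-C8-N6 of 4° at the transition state.

A distance says where atoms stand, yet how far has each bond come in its own change? That takes a measure of bonding. By bond order is meant the Wiberg bond order in the IAO basis, by charge the IAO charge, at B3LYP-D3(BJ)/def2-SVP. The computed structure carries H3-C3 with a bond order of 0.63 at the transition state, C8-N6 with a bond order of 0.30 and H3-C9 with a bond order of 0.28. Beside these stand C3-C8 with a bond order of 1.34 and C9-C7 with a bond order of 1.16. Those values still need their end points. C8-N6 has made 67% of its change in bond order. H3-C3 has made 34% of its change in bond order, and H3-C9 has made 30% of its change in bond order. The forecaster's guess that the proton transfer would be substantially advanced before the carbon-nitrogen bond let go does not hold: C8-N6 is further along. The three forming and breaking bonds have made 44% of their change in bond order on average. The blind forecast that the transition state would be central holds: the transition state is central.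

Does anything interrupt the path, and in what sequence do the bonds move? The path runs in one stage, and along the path C8-N6 changes before H3-C3. Along the path H3-C3 and H3-C9 change together. One number states the balance among the three: the calculation arrives at a synchronicity of 0.73 at the transition state.

What happens to the charge on the atoms that part and receive? The calculation sets C9 with a charge of -0.36 e at the reactant end of the path beside C9 with a charge of -0.18 e at the transition state. For the nitrogen, the pair is N6 with a charge of 0.09 e at the reactant end of the path and N6 with a charge of -0.08 e at the transition state.

One matter remains, and it needs an energy scale: how far does the whole step fall, and how high is the climb on the way? Unless something else is named, an energy here is an electronic energy at ωB97M-V/def2-TZVP on geometries from B3LYP-D3(BJ)/def2-SVP in the gas phase, and a barrier is counted from the minimum at the reactant end of the path. Across the whole step, the calculation arrives at a reaction energy in electronic energy between the minima at the two ends of the path at ωB97M-V/def2-TZVP//B3LYP-D3(BJ)/def2-SVP in the gas phase that comes to -26.4 kcal/mol. The climb comes out as a 22.4 kcal/mol barrier in electronic energy above the minimum at the reactant end of the path at ωB97M-V/def2-TZVP//B3LYP-D3(BJ)/def2-SVP in the gas phase. The blind forecast of 25.0 kcal/mol for the barrier in electronic energy above the minimum at the reactant end of the path at ωB97M-V/def2-TZVP//B3LYP-D3(BJ)/def2-SVP in the gas phase came out 2.6 kcal/mol too high.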